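The question: how high is the barrier of the step `COC(C)(C)[C:6]#[CH:5].C[S:7][OH:2]>>COC(C)(C)[C:6](=[CH2:5])[S@@:7](C)=[O:2]`, and on what does the quoted number depend?

C6 carries a carbon that bears a methoxy group and two methyl groups, and C5, the alkyne terminus, carries its own hydrogen. S7 bears a methyl group and O2, and O2 bears H2. The step drawn here, read from left to right, is a syn addition of a sulfenic acid to an alkyne over five centres, giving the vinyl sulfoxide. C5-H2 forms, C6-S7 forms and O2-H2 breaks. C5-C6 is drawn triple on the left and double on the right, and S7-O2 goes from single to double. In the product, S7 carries O2, its methyl group and C6, and C5 is a methylene end.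

Four questions remain open. How high is the saddle point? From which starting point is that height counted? What becomes of the number at other levels on the same geometries, and in a continuum solvent? Where does the path end?

Energies are given in electronic energy at ωB97M-V/def2-TZVP//B3LYP-D3(BJ)/def2-SVP in the gas phase and a barrier is counted from the separated molecules, unless something else is named. The calculation gives the step a 10.9 kcal/mol barrier at ωB97M-V/def2-TZVP//B3LYP-D3(BJ)/def2-SVP in the gas phase, in electronic energy, above the separated molecules.

The two partners can also meet in a complex, and that minimum at the reactant end of the path is a starting point of its own. From there, the same saddle point carries a 15.6 kcal/mol barrier at ωB97M-V/def2-TZVP//B3LYP-D3(BJ)/def2-SVP in the gas phase, in electronic energy, above the complex of the two partners. The distance between the two zeros has a number of its own. Counted from the complex of the two partners the barrier in electronic energy at B3LYP-D3(BJ)/def2-SVP in the gas phase is 7.8 kcal/mol higher than counted from the separated molecules. One caution: in a basis of this size each partner borrows the other's basis functions once the two are close, which lowers the complex and the transition state by a few kcal/mol against the separated molecules (basis-set superposition).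

Now the level of theory, with every structure kept as it is. Set side by side, with the saddle point and the minima on both sides kept as optimised at B3LYP-D3(BJ)/def2-SVP, the barrier in electronic energy above the separated molecules in the gas phase comes to 4.5 kcal/mol at B3LYP-D3(BJ)/def2-SVP, 13.6 kcal/mol at B3LYP/6-31G(d), 7.9 kcal/mol at B3LYP-D3(BJ)/def2-TZVP, 12.0 kcal/mol at ωB97X-D/def2-TZVP and 10.9 kcal/mol at ωB97M-V/def2-TZVP. Each level can then be held against the one that produced the geometries. Set against B3LYP-D3(BJ)/def2-SVP, B3LYP/6-31G(d)//B3LYP-D3(BJ)/def2-SVP raises the barrier, counted from the separated molecules, by 9.1 kcal/mol; both barriers are in electronic energy in the gas phase. Next, set against B3LYP-D3(BJ)/def2-SVP, B3LYP-D3(BJ)/def2-TZVP//B3LYP-D3(BJ)/def2-SVP raises the barrier, counted from the separated molecules, by 3.4 kcal/mol; both barriers are in electronic energy in the gas phase. Then, set against B3LYP-D3(BJ)/def2-SVP, ωB97X-D/def2-TZVP//B3LYP-D3(BJ)/def2-SVP raises the barrier, counted from the separated molecules, by 7.5 kcal/mol; both barriers are in electronic energy in the gas phase.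

What does a continuum solvent do to the barrier? Each of the two solvents comes with two continuum models. At B3LYP-D3(BJ)/def2-SVP, in electronic energy, a conductor-like polarizable continuum model of acetonitrile in place of the gas phase raises the barrier, counted from the separated molecules, by 3.7 kcal/mol. Beside it, at B3LYP-D3(BJ)/def2-SVP, in electronic energy, the SMD (solvation model based on density) continuum model of acetonitrile in place of the gas phase raises the barrier, counted from the separated molecules, by 3.2 kcal/mol. For the other solvent, at B3LYP-D3(BJ)/def2-SVP, in electronic energy, a conductor-like polarizable continuum model of toluene in place of the gas phase raises the barrier, counted from the separated molecules, by 2.1 kcal/mol. Beside that, at B3LYP-D3(BJ)/def2-SVP, in electronic energy, the SMD (solvation model based on density) continuum model of toluene in place of the gas phase raises the barrier, counted from the separated molecules, by 1.8 kcal/mol.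

The path ends at the vinyl sulfoxide `C=C([S@@](C)=O)C(C)(C)OC`. The step has a reaction energy of -20.1 kcal/mol at B3LYP-D3(BJ)/def2-SVP in the gas phase, in electronic energy, between the minima at the two ends of the path. It also has a reaction energy of -26.2 kcal/mol at ωB97M-V/def2-TZVP//B3LYP-D3(BJ)/def2-SVP in the gas phase, in electronic energy, between the minima at the two ends of the path.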